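`O=[C:4]1[CH2:1][CH:5]=[C:2](F)[CH2:9][O:3]1>>O=[C:4]=[O:3].F[C:2]([CH:5]=[CH2:1])=[CH2:9]`

`O=[C:4]1[CH2:1][CH:5]=[C:2](C(F)(F)F)[CH2:9][O:3]1>>O=[C:4]=[O:3].FC(F)(F)[C:2]([CH:5]=[CH2:1])=[CH2:9]`

Read from left to right, both reactions drawn here are of one class: each is a retro-hetero-Diels-Alder loss of carbon dioxide from a 3,6-dihydro-2-pyranone to a diene.

The ring stays the same in both reactions, and so does what happens to it. Each starting molecule is a six-membered cyclic ester with one carbon-carbon double bond in the ring. Going round from the carbonyl carbon C4, C1 is a methylene, C5 carries one hydrogen and is double-bonded to C2, C9 is a second methylene, and O3 closes the ring back to C4. The same two bonds break in the fluoro member and in the trifluoromethyl member: C1-C4 and C9-O3. No bond forms between atoms that start apart. O3-C4 rises to a double bond, so C4 leaves with both its oxygens as carbon dioxide. C1-C5 and C2-C9 each rise to a double bond, and C5-C2 drops to a single bond. The other product is the diene, a four-carbon chain running C1, C5, C2, C9. The one change is the group on C2: a fluorine atom in the fluoro member, a trifluoromethyl group in the trifluoromethyl member. C2 is the end of neither breaking bond; it stands directly next to C9, an end of C9-O3. The group stays on C2 in the diene, on an inner carbon of the chain.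

All barriers here are electronic energies in the gas phase; the energies at both levels rest on the geometries optimised at B3LYP-D3(BJ)/def2-SVP; either member's barrier starts from the reactant at its lowest located minimum; a gap is called only where it is larger than 1.0 kcal/mol.

At M06-2X/def2-TZVP the barrier is 50.0 kcal/mol for the fluoro member and 48.2 kcal/mol for the trifluoromethyl member: the trifluoromethyl member has the lower one, by 1.8 kcal/mol.

For the fluoro member the barrier at ωB97M-V/def2-TZVP is 48.3 kcal/mol, for the trifluoromethyl member it is 46.9 kcal/mol, a gap of 1.4 kcal/mol with the trifluoromethyl member as the lower.

The change from M06-2X/def2-TZVP to ωB97M-V/def2-TZVP moves the fluoro member's barrier by -1.7 kcal/mol and the trifluoromethyl member's by -1.3 kcal/mol; the trifluoromethyl member's barrier less the fluoro member's makes a gap of -1.8 kcal/mol before the change and of -1.4 kcal/mol after, a move of 0.4 kcal/mol.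

Among 387 counted pairs that 306 reactions of the class form, a gap moves by 0.2 kcal/mol in the median where a barrier moves by 1.5 kcal/mol (sizes alone), and by 0.4 kcal/mol or less in eight pairs of ten; among the 255 pairs with a called gap at M06-2X/def2-TZVP the order is the same at ωB97M-V/def2-TZVP for 243, the other way round for none and too close to call for 12; the count holds this pair too.

As for a further pair of this class, what the gap is at M06-2X/def2-TZVP serves as the estimate at ωB97M-V/def2-TZVP, and 0.4 kcal/mol is what eight of ten keep within; against a gap's 0.2 kcal/mol, a barrier's own median move is 1.5 kcal/mol: twice as much or more; these numbers are on the change of level alone, not on how true either level is.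

With 0.4 kcal/mol, the move of this pair's gap lies within the 0.4 kcal/mol that eight of ten keep; the order of the two holds, with the trifluoromethyl member the lower at M06-2X/def2-TZVP as at ωB97M-V/def2-TZVP.

How often such an estimate holds was counted on some computed cases of the class; for further cases it may hold less often.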